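Methoxy member: `CO[C@@H]1[C@@H]([N+](=O)[O-])[C@@H:7]2[C:9](=O)[O:2][C@H:4]1[CH:6]=[CH:1]2>>O=[C:9]=[O:2].CO[C@@H]1[C@@H]([N+](=O)[O-])[CH:7]=[CH:1][CH:6]=[CH:4]1`. Ethyl member: `CC[C@H]1[C@H]([N+](=O)[O-])[C@H:7]2[C:9](=O)[O:2][C@@H:4]1[CH:6]=[CH:1]2>>O=[C:9]=[O:2].CC[C@H]1[C@H]([N+](=O)[O-])[CH:7]=[CH:1][CH:6]=[CH:4]1`. As drawn, from left to right, either reaction is a retro-Diels-Alder loss of carbon dioxide from the bicyclic adduct of a 2-pyrone and an alkene.

The single change between the two structures: the methoxy member has a methoxy group on a ring carbon, and the ethyl member has an ethyl group on that same carbon. That carbon has no label and is bonded directly to C4. The group therefore sits next to a reacting atom, and its own carbon keeps all its bonds. Each reactant is a bridged bicycle, with bridgeheads C7 and C4 joined by three two-atom bridges. One bridge is the cyclic ester unit, C9 and O2, with a carbonyl oxygen on C9. One is the alkene, C1 and C6. The third is two saturated carbons: the one with the varied group, and the one with a nitro group, which is bonded to C7. Two bonds break: C7-C9 and C4-O2. No new bond forms between unbonded atoms. C7-C1, C6-C4 and O2-C9 each rise to a double bond, and C1-C6 drops to a single bond. Carbon dioxide leaves, built from C9, O2 and the carbonyl oxygen. The other product is a six-membered ring with two conjugated double bonds, still carrying the nitro group and the methoxy or ethyl group on neighbouring saturated carbons.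

The zero of both barriers is the reactant at its lowest located minimum; the barriers are given in electronic energy, in the gas phase; no lower barrier is named where the two lie within 1.0 kcal/mol; one set of geometries, from B3LYP-D3(BJ)/def2-SVP, serves both levels. At M06-2X/def2-TZVP the calculation gives 40.8 kcal/mol for the methoxy member and 38.9 kcal/mol for the ethyl member: the ethyl member has the lower barrier, by 1.9 kcal/mol. At ωB97M-V/def2-TZVP, the methoxy member has a barrier of 40.5 kcal/mol and the ethyl member one of 38.0 kcal/mol: the two lie 2.5 kcal/mol apart, and the ethyl member has the lower barrier. The change from M06-2X/def2-TZVP to ωB97M-V/def2-TZVP moves the methoxy member's barrier by -0.3 kcal/mol and the ethyl member's by -0.9 kcal/mol; the gap between the two, counted as the ethyl member's barrier less the methoxy member's, changes from -1.9 kcal/mol to -2.5 kcal/mol, by 0.6 kcal/mol. Across 115 counted pairs of 117 reactions in this class, the same change of level moves a barrier by 0.5 kcal/mol in the median and a pair's gap by 0.1 kcal/mol, sizes without sign; eight of ten gaps move by 0.2 kcal/mol or less; of the 29 pairs with a called gap at M06-2X/def2-TZVP the order is the same at ωB97M-V/def2-TZVP for 20, the other way round for none and too close to call for 9; the class's count takes in this pair too. With a further pair of the class in view, the estimate of the gap at ωB97M-V/def2-TZVP is the gap at M06-2X/def2-TZVP, to within 0.2 kcal/mol in eight cases of ten; against a gap's 0.1 kcal/mol, a barrier's own median move is 0.5 kcal/mol: twice as much or more; these numbers are on the change of level alone, not on how true either level is. This pair's own move of the gap, 0.6 kcal/mol, lies beyond the 0.2 kcal/mol that covers eight cases of ten; the order of the two holds, with the ethyl member the lower at M06-2X/def2-TZVP as at ωB97M-V/def2-TZVP.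

How often such an estimate holds was counted on some computed cases of the class; for further cases it may hold less often.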